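Take the reaction as drawn: `n1c2cccc(c2[c:6]([O-:1])[nH]1)C(=O)NCCCCC.[Br:5][CH2:7]C=C>>C(CCNC(c1c2c(n[nH][c:6]2[O:1][CH2:7]C=C)ccc1)=O)CC.[Br-:5]`. In the substrate, O1 bears the formal negative charge and sits on C6. C6 is bonded to a ring nitrogen that carries hydrogen and to a ring-fusion carbon. The next ring carbon beyond that fusion carbon bears the pentyl amide group. In the allyl bromide, C7 bears Br5 and is joined to the carbon-carbon double bond. Comparing the two sides, O1-C7 forms and C7-Br5 breaks. In kind, the step is a displacement of halide from an alkyl halide by an aryloxide.

What has to be known here? How high is the saddle point between these two sides, in which kind of energy, and counted from what? Does one figure answer all three questions?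

A height needs its terms named: counting starts at the isolated molecules, in gas-phase electronic energy, if nothing else is said. OrbMol v2 (a neural network potential) provided both geometries and energies. What does the bare electronic energy say? The calculation shows a barrier of 7.9 kcal/mol, in electronic energy, above the separate molecules. One initial conformer lies behind the barrier.

What becomes of that figure once vibrations enter? The treatment of low modes after Grimme gives each vibration an entropy between that of a harmonic oscillator and that of a free rotor, closer to the rotor the softer the vibration, while zero-point energy and enthalpy stay harmonic. On the scale of free energy (Grimme's treatment of low modes, 298 K, 1 atm), the barrier from the separated molecules is 13.6 kcal/mol above its value in electronic energy. The same saddle point then carries a barrier of 21.5 kcal/mol, in free energy, above the isolated molecules.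

One question remains open: where does the count begin? The two molecules can be taken apart, or taken once they have met. The second choice gives a barrier of 19.6 kcal/mol, in electronic energy, above the complex of both partners. Counting from the two partners' complex instead of the isolated molecules puts 11.7 kcal/mol on the electronic barrier. Its free-energy counterpart is a barrier of 19.8 kcal/mol, in free energy, above the complex of the two partners. The potential approximates ωB97M-V in def2-TZVPD.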